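Notes to myself on one step, drawn as `N#Cc1ccc([N:6]=[N+:4]=[N-:9])cc1.N#CC[CH:2]=[CH2:3]>>N#CC[C@H:2]1[N:9]=[N:4][N:6](c2ccc(C#N)cc2)[CH2:3]1`.

The forecaster thought first of the cyanomethyl group on C2. It reasoned that this group would pull only weakly through its saturated linker. It also argued that the group would stay out of conjugation with the double bond, so the alkene should behave as an ordinary terminal olefin.

The step drawn here, read from left to right, is a 1,3-dipolar cycloaddition of an azide to an alkene. Partner A is `N#Cc1ccc([N:6]=[N+:4]=[N-:9])cc1`, which bears N4, N6 and N9, and partner B is `[CH2:3]=[CH:2]CC#N`, which bears C2 and C3.

Reading the drawing: the chain of the azide runs N6, N4, N9. N6 carries the aryl ring with its para cyano group. C2 carries the cyanomethyl group, and C3 is the terminal carbon of the alkene. Two bonds form, N6-C3 and N9-C2, and a ring of five atoms closes: N6, N4, N9, C2 and C3. In the drawn product, N6-N4 drops to a single bond and C3-C2 drops to a single bond. N4-N9 is drawn double on both sides. C2 ends up as a stereocentre.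

The forecaster expected this alkene to be a sluggish partner for the azide. It reasoned that the electron-poor aryl ring on N6 would ease the barrier slightly.

Then the two new bonds. The forecaster reasoned that the terminal carbon C3 would be the more open site and would carry the larger orbital coefficient. It expected N6-C3 to be more advanced at the transition state, and it expected N9-C2 to lag at the more substituted carbon. The forecaster guessed one length for each, with N9-C2 somewhat longer than N6-C3.

The look of the transition state came out of the same reasoning. The forecaster judged the ring closure to be moderately exothermic. It concluded that partly formed bonds of this kind should put the transition state at a central position along the path.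

Now to the computed path, starting from the geometry. The path has a single stage, and its saddle point has a single imaginary frequency of 395i cm-1.

What does the new bond at the terminal carbon look like? The product ring has N6-C3 measuring 1.46 Å at the product end of the path, and the transition state has N6-C3 measuring 2.13 Å at the transition state. The forecast of 2.10 Å for N6-C3 turned out 0.03 Å too short, which counts as a hit.

Over at the internal carbon, N9-C2 measuring 1.49 Å at the product end of the path stands beside N9-C2 measuring 2.13 Å at the transition state. The forecast of 2.30 Å for N9-C2 turned out 0.17 Å too long.

Setting the two side by side: N6-C3 at the transition state, 2.13 Å, and N9-C2, 2.13 Å, are about the same. How do they share the motion over the saddle point? N6-C3 makes up 41% of the stretching of the two forming bonds in the imaginary mode, and N9-C2 makes up 59% of the stretching of the two forming bonds in the imaginary mode.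

Next, the electronic side of the same structure, where bond orders are Wiberg bond orders in the IAO basis and charges are IAO charges, at B3LYP-D3(BJ)/def2-SVP. The two forming bonds show a bond order of 0.34 for N6-C3 at the transition state and a bond order of 0.37 for N9-C2. The bonds inherited from the starting molecules stand at a bond order of 1.38 for N6-N4, a bond order of 1.54 for C3-C2 and a bond order of 2.10 for N4-N9.

How far have the new bonds come? N6-C3 stands at 35% of its change in bond order, and N9-C2 stands at 37% of its change in bond order. Over the pair, the two forming bonds have made 36% of their change in bond order on average. The blind forecast that the transition state would be central does not hold: the saddle point is early.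

That leaves the energies. The level is B3LYP-D3(BJ)/def2-TZVP//B3LYP-D3(BJ)/def2-SVP in the gas phase, the energies are given in electronic energy and a barrier is counted from the separated molecules, unless something else is named.

Two quick notes on the partners before the climb. The gap from the HOMO of partner B to the LUMO of partner A at B3LYP-D3(BJ)/def2-SVP, 5.6 eV, is smaller than the gap from the HOMO of partner A to the LUMO of partner B at B3LYP-D3(BJ)/def2-SVP, 6.7 eV. Partner B has given up 0.05 e of charge at the transition state, and partner A has taken up 0.05 e of charge at the transition state.

Bending each partner into its transition-state shape has a price: the electronic distortion energy of partner B at B3LYP-D3(BJ)/def2-SVP in the gas phase, 7.8 kcal/mol, is smaller than that of partner A, 22.4 kcal/mol. Set against that is an electronic interaction energy of -18.3 kcal/mol between the two distorted partners at the transition state at B3LYP-D3(BJ)/def2-SVP in the gas phase. The 22.4 kcal/mol of electronic energy to distort partner A, the 7.8 kcal/mol of electronic energy to distort partner B and the electronic interaction energy of -18.3 kcal/mol between them add up to the barrier of 11.9 kcal/mol in electronic energy above the separated molecules at B3LYP-D3(BJ)/def2-SVP in the gas phase.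

For the whole step the calculation has a reaction energy that comes to -23.3 kcal/mol in electronic energy between the separate, relaxed molecules of the two sides at B3LYP-D3(BJ)/def2-TZVP//B3LYP-D3(BJ)/def2-SVP in the gas phase.

The climb itself comes out as a barrier of 15.6 kcal/mol in electronic energy above the separated molecules at B3LYP-D3(BJ)/def2-TZVP//B3LYP-D3(BJ)/def2-SVP in the gas phase. The blind forecast of 22.0 kcal/mol for the barrier in electronic energy above the separated molecules at B3LYP-D3(BJ)/def2-TZVP//B3LYP-D3(BJ)/def2-SVP in the gas phase turned out 6.4 kcal/mol too high. On the same geometries the more reliable ωB97M-V/def2-TZVP gives this step a barrier of 18.0 kcal/mol and a reaction energy of -31.7 kcal/mol.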